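`F[C:7]F.C[C:3](C(F)(F)F)=[CH2:5]`

Which bonds have to be made and broken between C7, C3 and C5 in the step `F[C:7]F.C[C:3](C(F)(F)F)=[CH2:5]>>C[C@@:3]1(C(F)(F)F)[C:7](F)(F)[CH2:5]1`? The step drawn here, read from left to right, is an addition of a singlet carbene to an alkene (cyclopropanation). C7-C5 and C7-C3 are the two bonds to be made. No pair of atoms comes apart, and C5-C3 drops to a single bond. The carbene is `F[C:7]F`, difluorocarbene, whose C7 is bonded to two fluorine atoms and to nothing else. The alkene is `[CH2:5]=[C:3](C)C(F)(F)F`, with its double bond between C3 and C5. C5 is the methylene end, with two hydrogens, and C3 is the substituted end, bearing a methyl group and a trifluoromethyl group. The product `C[C@:3]1(C(F)(F)F)[CH2:5][C:7]1(F)F` is a cyclopropane, and its three-membered ring consists of C3, C5 and C7. C7 now has four bonds, two to fluorine and two within the ring. C3 carries four different groups: the methyl group, the trifluoromethyl group, C5 and C7. The product is drawn as one of its two mirror-image forms, with a defined configuration at C3. Every atom of the two reactants stands in this one molecule, and no by-product is drawn. Electronic energies in the gas phase are used throughout; both levels are run on one set of geometries, from B3LYP-D3(BJ)/def2-SVP; by reaction energy is meant the difference between the separate, relaxed molecules of the two sides. For this step the calculation gives a reaction energy of -54.9 kcal/mol at B3LYP-D3(BJ)/def2-SVP and of -45.1 kcal/mol at B3LYP-D3(BJ)/def2-TZVP, a shift of +9.8 kcal/mol. Among the 134 steps counted for this class, shifts run from +8.7 kcal/mol to +10.1 kcal/mol in eight cases of ten, with a median of +9.4 kcal/mol; this step is among those counted and lies inside that span. On a further step of the class, the class's rule gives its reaction energy at B3LYP-D3(BJ)/def2-TZVP as the one at B3LYP-D3(BJ)/def2-SVP plus 9.4 kcal/mol, with a margin of 0.7 kcal/mol (how far the span above reaches from its median); the margin is on the shift between the two levels alone, not on how accurate either level is. This step by the rule: -54.9 kcal/mol plus 9.4 kcal/mol comes to -45.5 kcal/mol; the calculation at B3LYP-D3(BJ)/def2-TZVP has -45.1 kcal/mol; 0.4 kcal/mol apart, inside the margin.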